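Bonds to make and change in `C[C:2](C)=[C:6]=O.O=[C:4]=[CH:5]c1cccs1>>C[C:2]1(C)[C:6](=O)[C@H:5](c2cccs2)[C:4]1=O`: C2-C4 forms, C6-C5 forms, C2-C6 drops to a single bond, C5-C4 drops to a single bond, and no bond breaks outright. As drawn, from left to right, this step is a [2+2] cycloaddition of two ketenes to a cyclobutane-1,3-dione.

Left side, note to self: two separate molecules. One is dimethylketene, `C[C:2](C)=[C:6]=O`, where C2 carries two methyl groups and is double-bonded to C6, and C6 in turn carries a doubly bonded oxygen. The other is `O=[C:4]=[CH:5]c1cccs1`, where C5 carries one hydrogen and a thiophene ring, attached through the ring carbon next to sulfur, and C4 is the ketene carbon with the doubly bonded oxygen. Worth keeping straight: each new bond runs from the substituted end of one ketene to the oxygen-bearing carbon of the other, with C2 going to C4 and C5 going to C6. Right side: one molecule, `C[C:2]1(C)[C:6](=O)[C@H:5](c2cccs2)[C:4]1=O`, with a four-membered ring made entirely of carbon. Its ring order is C2, C6, C5, C4, which puts the two ketone carbons C6 and C4 on opposite corners. C2 has the two methyl groups and no hydrogen, and C5 has the hydrogen and the thiophene ring.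

A reaction energy is the difference between the separate, relaxed molecules of the two sides; the comparison is of electronic energies in the gas phase; one set of geometries, optimised at B3LYP-D3(BJ)/def2-SVP, serves both levels. From B3LYP-D3(BJ)/def2-SVP to B3LYP-D3(BJ)/def2-TZVP this step's reaction energy goes from -28.9 kcal/mol to -22.0 kcal/mol, a shift of +6.9 kcal/mol. For this class (52 counted steps), the median shift is +6.9 kcal/mol, with eight of ten between +6.0 kcal/mol and +8.0 kcal/mol; among those counted, this step lies inside that span. For a further step in this class, add 6.9 kcal/mol to the value at B3LYP-D3(BJ)/def2-SVP, and the result estimates that step's reaction energy at B3LYP-D3(BJ)/def2-TZVP, allowing 1.1 kcal/mol, as far as that span reaches from the median; what the margin covers is the shift's spread among the counted steps, not the error of either level. On this step -28.9 kcal/mol plus 6.9 kcal/mol gives -22.0 kcal/mol, which is the value computed at B3LYP-D3(BJ)/def2-TZVP to the tenth. With the geometries unchanged, a better level, ωB97M-V/def2-TZVP, gives this step a reaction energy of -30.2 kcal/mol.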